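A benzene ring joined through a single bond to a five-membered aromatic ring is the core of each molecule here. In `[cH:2]1[c:8]([c:4](cc(OC)c1)OC)-[c:6]1[n:1]c2n([c:5]1[NH2:3])cccc2`, case A, C8 of the benzene ring is bonded to C6 of a five-membered ring holding N1 and a second nitrogen; that second nitrogen is shared with a fused six-membered ring, and a further methoxy group sits opposite C8 on the benzene ring. In `[c:17]1(c(-c2onc(n2)-c2sccc2)n[n:13][n:14]1-[c:12]1[cH:18]ccc[c:10]1[O:15]C)[NH2:16]`, case B, C12 of the benzene ring is bonded to N14 of a triazole ring, and the ring carbon beside C17 carries an oxadiazole ring, which in turn carries a thiophene ring. In each the step is a biaryl-type turn through the plane. The moving bond differs in kind: C6-C8 joins carbon to carbon, whereas N14-C12 joins nitrogen to carbon. A neural network potential named OrbMol v2 yielded both energies and geometries. Both axes have the same kinds of neighbour. Next to the axis of case A, C5 bears an amino group, N1 is bare, C4 bears a methoxy group and C2 bears a hydrogen. Next to the axis of case B, C17 bears an amino group, N13 is bare, C10 bears a methoxy group and C18 bears a hydrogen. The difference on the five-membered side lies in the hub: C5 and N1 are both bonded to the carbon C6, whereas C17 and N13 are both bonded to the nitrogen N14. The benzene side differs only beyond the neighbouring atoms, where case A has its further methoxy group.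

The answer now turns to the energies, taking case A first. Gas-phase electronic energy is meant, measured from the starting form. The turn requires a climb of 4.7 kcal/mol to the saddle point for case A. One starting conformer of each molecule was followed. The angle between the two ring planes of case A reads 0° at the saddle point, against about 60° before the turn and about 60° after the turn. In the flat form of case A C5 lines up with C2, and N1 with C4. At the saddle point, where C5 of case A meets C2, H3···H2 is down to 2.19 Å. C5-N3 of case A turns as well on the way. End minus start of case A is 0.1 kcal/mol, too little to call one the lower. Each molecule has a single computed saddle point here, and others may exist.

The same account follows for the nitrogen-carbon axis. The path passes through a saddle point 13.6 kcal/mol above the start for case B. The twist about N14-C12 of case B is about 50° before the turn, 7° at the saddle point and about 70° after the turn. At the saddle point C17 of case B faces C18 and N13 faces C10. At the saddle point the dihedral angle C17-N14-C12-C10 of case B comes to 172°. Where C17 of case B passes C18, H16···H18 closes to 1.84 Å in the transition structure. At the saddle point, where N13 of case B meets C10, N13···O15 is down to 2.56 Å. At the saddle point N14-C12 of case B comes to 1.43 Å; it is 1.42 Å before the turn and 1.42 Å after the turn. The angle N13-N14-C12 of case B reads 121° in the transition structure, against 119° before the turn and 121° after the turn. H16···O15 of case B reads 5.4 Å at the transition state, against 2.1 Å before the turn and 3.2 Å after the turn. The step of case B ends 1.3 kcal/mol above its start. That leaves a barrier of 12.3 kcal/mol for the way back of case B. The potential approximates ωB97M-V/def2-TZVPD.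

The comparison sets the two paths side by side. Case B has the higher barrier, 8.9 kcal/mol above that of case A. The fused six-membered ring and the further methoxy group of case A stand against the oxadiazole and thiophene rings of case B. The molecules differ in more than the groups next to the axis.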